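How high is the barrier when the two aromatic rings of this molecule turn past each other about the bond that joins them? The case is this structure: `c1ccc2cc[cH:7][c:1]([c:3]2[cH:8]1)-[c:2]1[cH:10]c(cc[c:5]1[C:4]#N)[C@](C#Cc1ccc(cc1)CC)(O)c1cncn1C`; the moving part is C2-C1. The origin of both energies and geometries is OrbMol v2, which is a neural network potential. The bond C2-C1 joins a benzene ring to a naphthalene, and C1 is the naphthalene carbon next to the ring fusion at C3. No bond forms or breaks: this is a turn about the bond between two aromatic rings, by way of the flat form. Around C2-C1, C10 bears a hydrogen, C5 bears a cyano group, C7 bears a hydrogen and C3 belongs to a fused ring. H8 is the peri hydrogen, on the second ring of the naphthalene. Elsewhere on the benzene ring, a carbinol carbon carries a hydroxyl group, a methylimidazole and an alkyne leading to an ethylphenyl ring, and all of these lie several bonds from C2-C1.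

The forecast came first, from the drawing and the motion alone. The forecaster saw crowding on both sides of the flat form: H10 ran into the peri hydrogen H8, held rigidly by the fused ring beside C3, while the nitrile carbon C4 pushed against H7. It judged this the easier of the two flat arrangements, because the slim nitrile avoided the peri hydrogen and met only an ordinary ortho hydrogen. A nitrile, linear and narrow at its root, seemed far cheaper than a methyl or a halogen, and its polarised carbon was mistakenly thought to draw some attraction from H7, though both atoms carry a partial positive charge. The forecaster then added the peri cost and the nitrile cost roughly, a little short of fully, as the bond angles splayed and the rings buckled. It set aside the distant alcohol, imidazole and ethylphenyl groups as minor electronic influences. For the start, it reasoned that the peri hydrogen and the nitrile together favoured a strongly twisted geometry, kept short of perpendicular by conjugation.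

The account below takes the forecast in reverse, with geometry first and energy afterwards. At the transition state C5 faces C7 and C10 faces C3. The angle between the two ring planes moves from about 60° through 9° in the transition structure to about 55°. On the twist at the start the forecaster offered 72°, which is about 12° too wide. The torsion angle C5-C2-C1-C3 is 166° at the saddle point. C2-C1 passes from 1.49 Å through 1.50 Å at the transition state to 1.49 Å, and the angle C5-C2-C1 reads 124° in the transition state, against 122° in the form it leaves and 122° in the form it reaches. At the saddle point, where C5 meets C7, C4···H7 is down to 2.10 Å, and at the saddle point, where C10 meets C3, H10···H8 is down to 1.63 Å. The energies come next. Barriers count from the starting form, as gas-phase electronic energy, where nothing else is named. The calculated path carries a barrier of 17.7 kcal/mol in electronic energy. The path was followed from a single initial conformer. The guess for the barrier in electronic energy, 10.5 kcal/mol, was 7.2 kcal/mol too low. The thermal treatment gives 17.8 kcal/mol as the free energy of activation at 298 K (low modes after Grimme). End minus start is 0.6 kcal/mol in electronic energy, too little to call one the lower, and in free energy at 298 K, end minus start is -0.1 kcal/mol. The potential was fitted to ωB97M-V/def2-TZVPD. The alcohol, imidazole and ethylphenyl groups stayed in the calculated structure throughout. Only this passage was computed, not the one that brings C5 past C3.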